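The forecaster could see the structures and the bonds that change, and it could see no number of the calculation. The step as drawn is `c1(-c2sc3c(=O)[nH]c(nc3c2)N(C(CC)CC)[C:1]([O:7][C:6](C)(C)[CH3:9])=[O:8])ccc(cc1)C>>c1([nH]c(=O)c2sc(-c3ccc(cc3)C)cc2n1)N(C(CC)CC)[C:1](=[O:7])[OH:8].C[C:6](C)=[CH2:9]`.

The drawing shows a loss of isobutene from a tert-butyl carbamate.

What can be read from the drawing? In the reactant, C1 carries the doubly bonded O8 and the singly bonded O7. O7 is bonded to C6, the central carbon of the tert-butyl group. C9 is one of the methyl carbons on C6, and H9 is one of its hydrogens. C1 is also bonded to a nitrogen, and that nitrogen bears a fused ring system. Between reactant and products, O8-H9 forms, O7-C6 breaks and C9-H9 breaks. C1-O8 becomes a single bond, C1-O7 turns into a double bond and C6-C9 turns into a double bond.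

What should the transition state look like? The forecaster pictured a concerted cyclic elimination with O8 reaching over to H9. The forecaster reasoned that C6 would stabilise positive charge very well, so O7-C6 should heterolyse well ahead of the proton transfer. The transition state was expected to look like a tight ion pair of a tert-butyl cation and a carbamate anion. O7-C6 should therefore be greatly stretched. C9-H9 should be only moderately extended. The forecaster expected H9 to stay somewhat closer to C9. It reasoned that the neighbouring cationic centre would acidify that hydrogen.

How high should the barrier be? The forecaster reasoned that the ring on nitrogen would pull on the nitrogen lone pair and would stabilise the anionic charge on the carbamate. It expected this to lower the barrier somewhat against a simple tert-butyl carbamate. It thought that charge separation would stay costly in the gas phase. It judged that a loose transition state would put the free energy a little under the enthalpy.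

Now the calculation. On the energies, barriers count from the starting minimum, in gas-phase free energy (low modes after Grimme, at 298 K and 1 atm).

Both energies and geometries were taken from the neural network potential OrbMol v2. The potential mimics ωB97M-V with def2-TZVPD. Electronic energies were corrected by a small network taught on related steps at the potential's target DFT level.

This step has a 32.0 kcal/mol barrier. One initial conformer lies behind the barrier.

The blind guess of 34.0 kcal/mol for the barrier lies 2.0 kcal/mol over the calculated value.

The step as a whole carries a 6.7 kcal/mol reaction energy between the path's two minima, with the products together as one complex.

What do the bonds look like at the saddle point? Wiberg bond orders were taken from GFN2-xTB.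

The new bond is O8-H9. The saddle point shows O8-H9 measuring 1.46 Å in the transition state, with a bond order of 0.24 for O8-H9. The product has O8-H9 of length 0.98 Å at the product end of the path.

Around C1 and at C6, the saddle point shows a bond order of 1.39 for C1-O8 in the transition state, a bond order of 1.42 for C1-O7 and a bond order of 1.35 for C6-C9.

The next bond to ask about is O7-C6. The saddle point gives it a bond order of 0.15 for O7-C6. The calculation finds an O7-C6 distance of 1.47 Å at the path's start and an O7-C6 distance of 2.26 Å at the saddle.

The guess of 2.33 Å for O7-C6 is 0.07 Å longer than the calculated value.

The remaining bond is C9-H9. The saddle point gives it a bond order of 0.57 for C9-H9. The optimised structures have a C9-H9 distance of 1.09 Å at the reactant end and a C9-H9 distance of 1.23 Å at the saddle point.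

The forecast of 1.29 Å for C9-H9 is 0.06 Å longer than the calculated value. A hydrogen bond that is not drawn joins a hydrogen on nitrogen to O7 at all three points. Thermal terms come from the uncorrected potential.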